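`C=CC[N+:3](=[CH2:7])[O-:9].C[C:5](C=O)=[CH2:2]`

Notes to self on what "the barrier" of this cycloaddition means. The ring in which the bonds change has five atoms: C7, N3 and O9 from `C=CC[N+:3](=[CH2:7])[O-:9]`, C5 and C2 from `C[C:5](C=O)=[CH2:2]`. C7-C5 forms and O9-C2 forms, which closes the ring of `C=CC[N:3]1[CH2:7][C@:5](C)(C=O)[CH2:2][O:9]1`. In the drawing, C7-N3 drops to a single bond and C5-C2 drops to a single bond. C5 carries the methyl group and the aldehyde group, and it ends up bonded to C7; the methylene end C2 goes to O9. The allyl group on N3 stays as it is. The transition state is the endo one, with the enal s-cis.

Questions to keep apart. How high is the saddle point? Counted from where? And what does the same geometry give at other levels and in a continuum solvent?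

Convention for these notes: unless something else is named, an energy here is an electronic energy at ωB97M-V/def2-TZVP on geometries from B3LYP-D3(BJ)/def2-SVP in the gas phase, and a barrier is counted from the separated molecules. With that zero the calculation gives a barrier in electronic energy above the separated molecules at ωB97M-V/def2-TZVP//B3LYP-D3(BJ)/def2-SVP in the gas phase that comes to 7.7 kcal/mol.

Starting point of the count. The two partners form a complex on the way in, and that complex is a zero of its own. From there the same saddle point has a barrier in electronic energy above the complex of the two partners at ωB97M-V/def2-TZVP//B3LYP-D3(BJ)/def2-SVP in the gas phase that comes to 11.3 kcal/mol. How far apart do the two zeros lie at the level of the geometry? There, counted from the complex of the two partners the barrier in electronic energy at B3LYP-D3(BJ)/def2-SVP in the gas phase is 7.6 kcal/mol higher than counted from the separated molecules. The depth of the complex is no sharp number here: in a double-zeta basis close partners borrow each other's basis functions, and that lowers both the complex and the transition state by a few kcal/mol against the separated molecules.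

Level of theory, same geometries throughout. Side by side, the barrier in electronic energy above the separated molecules in the gas phase, always with the saddle point and the minima on both sides as optimised at B3LYP-D3(BJ)/def2-SVP, comes to 2.1 kcal/mol at B3LYP-D3(BJ)/def2-SVP, 7.7 kcal/mol at M06-2X/def2-TZVP, 8.0 kcal/mol at ωB97X-D/6-311+G(d,p), 9.9 kcal/mol at ωB97X-D/def2-TZVP and 7.7 kcal/mol at ωB97M-V/def2-TZVP. As shifts against the geometry's own level: set against B3LYP-D3(BJ)/def2-SVP, M06-2X/def2-TZVP//B3LYP-D3(BJ)/def2-SVP raises the barrier, counted from the separated molecules, by 5.6 kcal/mol, both in electronic energy in the gas phase. Next, set against B3LYP-D3(BJ)/def2-SVP, ωB97X-D/6-311+G(d,p)//B3LYP-D3(BJ)/def2-SVP raises the barrier, counted from the separated molecules, by 5.9 kcal/mol, both in electronic energy in the gas phase. With the other basis set, set against B3LYP-D3(BJ)/def2-SVP, ωB97X-D/def2-TZVP//B3LYP-D3(BJ)/def2-SVP raises the barrier, counted from the separated molecules, by 7.8 kcal/mol, both in electronic energy in the gas phase.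

Solvent, as the closing item. For toluene, going from the gas phase to a conductor-like polarizable continuum model of toluene at B3LYP-D3(BJ)/def2-SVP, in electronic energy, raises the barrier, counted from the separated molecules, by 2.4 kcal/mol, and going from the gas phase to the SMD (solvation model based on density) continuum model of toluene at B3LYP-D3(BJ)/def2-SVP, in electronic energy, raises the barrier, counted from the separated molecules, by 2.3 kcal/mol. For acetonitrile, going from the gas phase to a conductor-like polarizable continuum model of acetonitrile at B3LYP-D3(BJ)/def2-SVP, in electronic energy, raises the barrier, counted from the separated molecules, by 4.4 kcal/mol, and going from the gas phase to the SMD (solvation model based on density) continuum model of acetonitrile at B3LYP-D3(BJ)/def2-SVP, in electronic energy, raises the barrier, counted from the separated molecules, by 3.7 kcal/mol.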